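The hydrogen member: `[CH:5]#[N+:6][O-:8].C1C[C:2](=[O:7])C1>>C1C[C:2]2(C1)[O:8][N:6]=[CH:5][O:7]2`. The trifluoromethyl member: `FC(F)(F)[C:5]#[N+:6][O-:8].C1C[C:2](=[O:7])C1>>FC(F)(F)[C:5]1=[N:6][O:8][C:2]2(CCC2)[O:7]1`.

One class holds both reactions shown: taken from left to right as drawn, either one is a 1,3-dipolar cycloaddition of a nitrile oxide to a carbonyl group.

The single change between the two: the group on C5, hydrogen in the hydrogen member, trifluoromethyl in the trifluoromethyl member. Left-hand side of each: a nitrile oxide, with the chain C5-N6-O8 carrying a positive formal charge on N6 and a negative one on O8, plus cyclobutanone, whose ring carbon C2 holds the carbonyl oxygen O7. Right-hand side of each: one neutral spiro molecule. C2 belongs to two rings there, the four-membered carbon ring and a new five-membered ring running C5, N6, O8, C2, O7. Two bonds form: C5-O7 and O8-C2. O7-C2 drops to a single bond. C5-N6 is triple on the left and double on the right. The formal charges on N6 and O8 are gone on the right. Where the group sits: on C5 on both sides, directly on an atom whose bonds change. On the left C5 is the end of the nitrile oxide chain; on the right it is the ring carbon between N6 and O7.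

Both reaction energies are defined alike: the difference between the separate, relaxed molecules of the two sides, with the left-hand side subtracted; structures are not part of the comparison: reactants and products are the gas-phase ones in both media; two reaction energies within 1.0 kcal/mol of each other are too close to call; otherwise the more negative one is named as the lower; only the medium changes; the reaction energies stay electronic and at B3LYP-D3(BJ)/def2-SVP. The hydrogen member's reaction energy in the gas phase amounts to -30.9 kcal/mol, the trifluoromethyl member's to -33.5 kcal/mol; the trifluoromethyl member's reaction energy is the lower of the two, by 2.6 kcal/mol. In a conductor-like polarizable continuum model of acetonitrile the hydrogen member shows a reaction energy of -28.0 kcal/mol, the trifluoromethyl member one of -31.4 kcal/mol; the difference comes to 3.4 kcal/mol, and the lower value belongs to the trifluoromethyl member. The trifluoromethyl member's reaction energy less the hydrogen member's equals the energy of an exchange on paper, in which the trifluoromethyl member's reaction runs forwards and the hydrogen member's backwards. The step from the gas phase to the conductor-like model of acetonitrile changes the reaction energy of the hydrogen member by +2.9 kcal/mol and that of the trifluoromethyl member by +2.1 kcal/mol; that takes the difference from -2.6 kcal/mol to -3.4 kcal/mol: a change of 0.8 kcal/mol. For this class the count runs over 42 pairs, which draw on 42 reactions: by size, reaction energies shift by 2.7 kcal/mol in the median and differences change by 0.4 kcal/mol; eight in ten differences change by no more than 0.7 kcal/mol; ranking is possible in the gas phase for 40 pairs: in the conductor-like model of acetonitrile the ranking comes out the same in 37, opposite in none, too close to call in 3; this pair was itself counted. For one more pair from the class, the difference in the gas phase serves as the estimate in the conductor-like model of acetonitrile, to within 0.7 kcal/mol eight times out of ten; in 37 of the 40 ranked pairs the lower member stays the same; single reaction energies are shifted at least twice as much, 2.7 kcal/mol against 0.4 kcal/mol in the median; what is measured is the change of medium, not the error of the continuum model. This pair's own difference changes by 0.8 kcal/mol between the two settings, outside the rule's 0.7 kcal/mol; and the trifluoromethyl member keeps the lower reaction energy from the gas phase to the conductor-like model of acetonitrile.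

How often such an estimate holds was counted on some computed cases of the class; for further cases it may hold less often.

On the same geometries the more reliable ωB97M-V/def2-TZVP gives gas-phase reaction energies of -37.4 kcal/mol for the hydrogen member and -41.5 kcal/mol for the trifluoromethyl member.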